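`O=[N+]([O-])/[CH:7]=[CH:1]/[CH:3]=[CH2:9].FC[CH:8]=[O:4]`

C9-C8 and C7-O4 are the two new bonds demanded by `O=[N+]([O-])/[CH:7]=[CH:1]/[CH:3]=[CH2:9].FC[CH:8]=[O:4]>>O=[N+]([O-])[C@H:7]1[CH:1]=[CH:3][CH2:9][C@H:8](CF)[O:4]1`. What else has to change? Nothing is broken outright. C8-O4 drops to a single bond, C1-C7 drops to a single bond and C9-C3 drops to a single bond, while C3-C1 rises to a double bond. The nitro group stays on C7, the fluoromethyl group stays on C8, and O4 links C7 and C8 inside a six-membered ring. As drawn, from left to right, this step is a hetero-Diels-Alder reaction of a diene with a heterodienophile.

A sceptic first asks where the structures come from. The saddle point and the minima on both sides were optimised at B3LYP-D3(BJ)/def2-SVP, and every other level here is a single point on those geometries. At the saddle point the reacting atoms form a ring of six atoms, and the transition state is exo. Two questions stay open. How high is the barrier? And how much of that figure belongs to the level in use?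

Before any energy, the convention has to be fixed: what follows is electronic energy at B3LYP-D3(BJ)/def2-SVP in the gas phase, with each barrier counted from the separated molecules, wherever nothing else is named. The geometry's own level gives a 21.2 kcal/mol barrier at B3LYP-D3(BJ)/def2-SVP in the gas phase, in electronic energy, above the separated molecules. What do the single points say? The first of them brings a 28.2 kcal/mol barrier at B3LYP/def2-SVP//B3LYP-D3(BJ)/def2-SVP in the gas phase, in electronic energy, above the separated molecules. A change of basis set brings a 25.7 kcal/mol barrier at B3LYP-D3(BJ)/def2-TZVP//B3LYP-D3(BJ)/def2-SVP in the gas phase, in electronic energy, above the separated molecules. And with another functional? Here the calculation has a 22.6 kcal/mol barrier at M06-2X/6-31G(d)//B3LYP-D3(BJ)/def2-SVP in the gas phase, in electronic energy, above the separated molecules. Its second basis set brings a 25.3 kcal/mol barrier at M06-2X/6-311+G(d,p)//B3LYP-D3(BJ)/def2-SVP in the gas phase, in electronic energy, above the separated molecules. One level remains, with a 26.8 kcal/mol barrier at ωB97M-V/def2-TZVP//B3LYP-D3(BJ)/def2-SVP in the gas phase, in electronic energy, above the separated molecules.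

What of the other end of the step, the product `O=[N+]([O-])[C@H]1C=CC[C@H](CF)O1`? The geometry's own level gives a reaction energy of -33.6 kcal/mol at B3LYP-D3(BJ)/def2-SVP in the gas phase, in electronic energy, between the separate, relaxed molecules of the two sides. The single points, in the same order, start with a reaction energy of -27.1 kcal/mol at B3LYP/def2-SVP//B3LYP-D3(BJ)/def2-SVP in the gas phase, in electronic energy, between the separate, relaxed molecules of the two sides. Then comes a reaction energy of -25.2 kcal/mol at B3LYP-D3(BJ)/def2-TZVP//B3LYP-D3(BJ)/def2-SVP in the gas phase, in electronic energy, between the separate, relaxed molecules of the two sides. Next stands a reaction energy of -40.1 kcal/mol at M06-2X/6-31G(d)//B3LYP-D3(BJ)/def2-SVP in the gas phase, in electronic energy, between the separate, relaxed molecules of the two sides, followed by a reaction energy of -35.6 kcal/mol at M06-2X/6-311+G(d,p)//B3LYP-D3(BJ)/def2-SVP in the gas phase, in electronic energy, between the separate, relaxed molecules of the two sides. The remaining level gives a reaction energy of -34.0 kcal/mol at ωB97M-V/def2-TZVP//B3LYP-D3(BJ)/def2-SVP in the gas phase, in electronic energy, between the separate, relaxed molecules of the two sides.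

How far does each barrier lie from the one at the geometry's own level? The dispersion term comes first: at B3LYP-D3(BJ)/def2-SVP, in electronic energy, the D3(BJ) dispersion term lowers the barrier, counted from the separated molecules, by 7.0 kcal/mol. For the change of basis set, in electronic energy in the gas phase, the change from B3LYP-D3(BJ)/def2-SVP to B3LYP-D3(BJ)/def2-TZVP//B3LYP-D3(BJ)/def2-SVP raises the barrier, counted from the separated molecules, by 4.5 kcal/mol. For the other functional, in electronic energy in the gas phase, the change from B3LYP-D3(BJ)/def2-SVP to M06-2X/6-31G(d)//B3LYP-D3(BJ)/def2-SVP raises the barrier, counted from the separated molecules, by 1.4 kcal/mol. With its second basis set, in electronic energy in the gas phase, the change from B3LYP-D3(BJ)/def2-SVP to M06-2X/6-311+G(d,p)//B3LYP-D3(BJ)/def2-SVP raises the barrier, counted from the separated molecules, by 4.1 kcal/mol. And for the remaining level, in electronic energy in the gas phase, the change from B3LYP-D3(BJ)/def2-SVP to ωB97M-V/def2-TZVP//B3LYP-D3(BJ)/def2-SVP raises the barrier, counted from the separated molecules, by 5.6 kcal/mol.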